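Question: for the endo addition `C1CC1[C:5]([CH:4]=[CH2:8])=[CH2:6].O=C[CH:3]=[CH2:1]>>O=C[C@H:3]1[CH2:6][C:5](C2CC2)=[CH:4][CH2:8][CH2:1]1`, with the aldehyde group s-cis to the reacting double bond beside it, how high is the barrier, how long are the two forming bonds at the saddle point, and where on the path does that saddle point lie?

On seeing the structures, the forecaster thought of a cycloaddition in which a four-carbon unit adds across the carbon-carbon double bond of the enal. The drawn structures show what has to happen. C8-C1 forms and C6-C3 forms, so a six-membered ring closes. C4-C5 rises to a double bond. C8-C4 drops to a single bond, C5-C6 drops to a single bond, and C1-C3 drops to a single bond. The cyclopropyl group stands on C5, and the aldehyde group stands on C3.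

The forecaster reasoned that the aldehyde group pulls electron density toward itself, so that C1 should be the poorer end of the enal. It reasoned that the cyclopropyl group pushes density into the four-carbon unit, which should enrich C6 above all. The forecaster judged that the richest carbon would therefore meet the less electrophilic carbon of the enal. The barrier was expected to stand somewhat above that of the opposite pairing, yet still within the range that the forecaster thought usual for such a pair. The bond to the poorer end, C8-C1, was expected to be the shorter of the two new bonds at the saddle point, while C6-C3 was expected to stay somewhat longer. The forecaster argued that neither new bond would have come a long way and that the ring double bond would be only partly developed. It concluded that the saddle point should be called central.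

Now the calculation, beginning with names: partner A is `[CH2:8]=[CH:4][C:5](=[CH2:6])C1CC1`, which bears C4, C5, C6 and C8, and partner B is `[CH2:1]=[CH:3]C=O`, which bears C1 and C3. The reacting atoms form a ring of six atoms at the transition state, which has a single imaginary frequency of 426i cm-1.

Geometry comes next. The optimised saddle point has C8-C1 at 2.06 Å at the transition state. The forecast of 2.14 Å for C8-C1 was 0.08 Å too long, which counts as a hit. At the other end of the ring the same structure shows C6-C3 at 2.55 Å. On this second distance, the forecast of 2.32 Å for C6-C3 was 0.23 Å too short. Both bonds end alike, with C8-C1 at 1.55 Å at the product end of the path and C6-C3 at 1.55 Å.

How far have the bonds come at the saddle point? A convention is needed here: by bond order is meant the Wiberg bond order in the IAO basis, by charge the IAO charge, at B3LYP-D3(BJ)/def2-SVP. In these terms C8-C1 stands at 46% of its change in bond order at the transition state, and C6-C3 stands at 22% of its change in bond order. For the pair, the two forming bonds have made 34% of their change in bond order on average. The four bonds of the old pi systems are also on the move: the computed structure carries a C4-C5 bond order of 1.31 and a C8-C4 bond order of 1.46, and beside them a C5-C6 bond order of 1.53 and a C1-C3 bond order of 1.44. As to the place on the path, the blind forecast that the transition state would be central does not hold: the saddle point is early.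

What do the two molecules pay to reach this shape? For the energies a second convention applies: unless something else is named, an energy here is an electronic energy at ωB97M-V/def2-TZVP on geometries from B3LYP-D3(BJ)/def2-SVP in the gas phase, and a barrier is counted from the separated molecules. Splitting the climb into its parts, the 18.0 kcal/mol of electronic energy to distort partner A, the 10.2 kcal/mol of electronic energy to distort partner B and the electronic interaction energy of -20.2 kcal/mol between them add up to the barrier of 8.0 kcal/mol in electronic energy above the separated molecules at B3LYP-D3(BJ)/def2-SVP in the gas phase. Electrons move between the partners as well: partner A has given up 0.13 e of charge at the transition state.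

The far side of the path is reached with a reaction energy of -45.9 kcal/mol in electronic energy between the separate, relaxed molecules of the two sides at ωB97M-V/def2-TZVP//B3LYP-D3(BJ)/def2-SVP in the gas phase.

There remains the height of the barrier itself. Two other functionals on the same geometry give a 14.7 kcal/mol barrier in electronic energy above the separated molecules at M06-2X/def2-TZVP//B3LYP-D3(BJ)/def2-SVP in the gas phase and a 16.6 kcal/mol barrier in electronic energy above the separated molecules at ωB97X-D/def2-TZVP//B3LYP-D3(BJ)/def2-SVP in the gas phase. The value to be judged is a 16.0 kcal/mol barrier in electronic energy above the separated molecules at ωB97M-V/def2-TZVP//B3LYP-D3(BJ)/def2-SVP in the gas phase. The blind forecast of 15.5 kcal/mol for the barrier in electronic energy above the separated molecules at ωB97M-V/def2-TZVP//B3LYP-D3(BJ)/def2-SVP in the gas phase was 0.5 kcal/mol too low, which counts as a hit.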